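In `NC(=O)[C:4](N)=[O:1].C[O:3][CH3:9]>>C[O:3][C:4](N)(C(N)=O)[O:1][CH3:9]`, O3-C4 forms, C9-O1 forms and C9-O3 breaks. A class here gathers steps in which the same bonds change; in this step two carbon-oxygen bonds form, a carbon-oxygen bond breaks and a carbon-oxygen double bond becomes a single bond; its fellow members are steps that start from two molecules, from a public data set, recomputed here. The class takes in which changing bonds share an atom and leaves out all else in a structure; in size the members go up to 10 non-hydrogen atoms. One reactant, `NC(=O)[C:4](N)=[O:1]`, is oxamide: two carboxamide carbons joined to each other, each with a carbonyl oxygen and an amino group. Only one of these carbons reacts. That carbon is C4, which holds the double bond to O1, an amino nitrogen and the bond to the neighbouring carboxamide carbon. The other reactant, `C[O:3][CH3:9]`, is dimethyl ether. Its oxygen O3 bears two methyl groups, and the carbon of one of them is C9. This methyl group passes from O3 to O1. O3 keeps its remaining methyl group, and C4-O1 drops to a single bond. At the saddle point the reacting atoms O3, C4, O1 and C9 make up a ring of four atoms. In the product, `C[O:3][C:4](N)([O:1][CH3:9])C(N)=O`, C4 is a saturated carbon bearing two methoxy groups, the amino group and the carboxamide group. Geometries from B3LYP-D3(BJ)/def2-SVP; on them electronic energies in the gas phase, barriers from the separated molecules. From B3LYP/def2-SVP to B3LYP-D3(BJ)/def2-SVP this step's barrier goes from 80.2 kcal/mol to 74.2 kcal/mol: by -6.0 kcal/mol. In its class, 102 steps computed alike, the same change comes to -4.5 kcal/mol in the median and to between -6.0 kcal/mol and -3.7 kcal/mol in eight of ten: this step lies at the lower edge of that span. For a next step of this class computed alike, add the class's median to its barrier at B3LYP/def2-SVP and allow 1.5 kcal/mol either way for the barrier at B3LYP-D3(BJ)/def2-SVP: in the class itself that held for eight of ten or more of the steps. If nothing is added, this step's barrier at B3LYP/def2-SVP is 6.0 kcal/mol off the one at B3LYP-D3(BJ)/def2-SVP; the class's median added gives a sum of 75.7 kcal/mol, 1.5 kcal/mol away: within the allowance. This step is one of the 102 steps counted.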